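`CC(C)(C)[C:11]1=[CH:2][C@@H:3]2[O:8][C:4](=O)[C@@:6]1(Cl)[CH:5]=[CH:1]2>>O=[C:4]=[O:8].CC(C)(C)[c:11]1[c:6](Cl)[cH:5][cH:1][cH:3][cH:2]1`

`COB(OC)[C:11]1=[CH:2][C@H:3]2[O:8][C:4](=O)[C@:6]1(Cl)[CH:5]=[CH:1]2>>O=[C:4]=[O:8].COB(OC)[c:11]1[c:6](Cl)[cH:5][cH:1][cH:3][cH:2]1`

Each of the two reactions drawn here, read from left to right, is a retro-Diels-Alder loss of carbon dioxide from the bicyclic adduct of a 2-pyrone and an alkyne.

The two structures differ at one position: the group on C11 is tert-butyl in the tert-butyl member and dimethoxyboryl in the dimethoxyboryl member. The rest of the drawing is shared. Each reactant is a bicycle, with two bridgehead atoms joined by three bridges of two atoms each. Bridgehead C3 carries a hydrogen and O8, and bridgehead C6 carries chlorine and C4. One bridge is the lactone link O8-C4, in which C4 is the carbonyl carbon. The second is the double bond C5-C1, and the third is the double bond C11-C2.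

In both members two bonds break, C6-C4 and C3-O8, and no new bond forms between separate atoms. C4 and O8 leave in carbon dioxide, where O8-C4 rises to a double bond. The six remaining ring carbons, C1, C2, C3, C5, C6 and C11, make up a benzene ring, in which C6-C5, C6-C11, C1-C3 and C3-C2 gain double-bond character. The varied group stands on neither bridgehead. As drawn, C11 keeps all its neighbours, and it is bonded directly to C6, an atom whose bond to C4 breaks. C2 separates C11 from C3, the atom whose bond to O8 breaks. In each organic product the varied group sits on the ring atom next to the one carrying chlorine.

A barrier means, for both members, the height above the reactant at its lowest located minimum; the kind of energy and the level stay the same throughout: electronic energy, at B3LYP-D3(BJ)/def2-SVP; a gap is called only where it is larger than 1.0 kcal/mol; the energies in both media rest on the geometries optimised in the gas phase.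

In the gas phase the calculation gives 13.6 kcal/mol for the tert-butyl member and 15.5 kcal/mol for the dimethoxyboryl member; the tert-butyl member's is the lower by 1.9 kcal/mol.

For the tert-butyl member the barrier in a conductor-like polarizable continuum model of toluene is 13.2 kcal/mol, for the dimethoxyboryl member it is 14.8 kcal/mol; the tert-butyl member's is the lower by 1.6 kcal/mol.

The barriers move by -0.4 kcal/mol for the tert-butyl member and by -0.7 kcal/mol for the dimethoxyboryl member between the gas phase and the conductor-like model of toluene; the dimethoxyboryl member's barrier less the tert-butyl member's makes a gap of +1.9 kcal/mol before the change and of +1.6 kcal/mol after, a move of 0.3 kcal/mol.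

With 329 pairs of 247 reactions of this class counted, a single barrier moves by a median of 0.5 kcal/mol, the gap of a pair by a median of 0.2 kcal/mol, signs left aside; eight of ten gaps stay within 0.4 kcal/mol; of the 129 pairs with a called gap in the gas phase the order is the same in the conductor-like model of toluene for 115, the other way round for none and too close to call for 14; this pair is one of those counted.

Should a further pair of this class come up, the gap in the gas phase stands for the gap in the conductor-like model of toluene, give or take 0.4 kcal/mol in eight cases of ten; against a gap's 0.2 kcal/mol, a barrier's own median move is 0.5 kcal/mol: twice as much or more; these numbers are on the change of medium alone, not on how true the continuum model is.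

The gap of this pair moves by 0.3 kcal/mol, which lies within the 0.4 kcal/mol that covers eight cases of ten; the pair's order holds: the tert-butyl member has the lower barrier in the gas phase and in the conductor-like model of toluene.

How often such an estimate holds was counted on some computed cases of the class; for further cases it may hold less often.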